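The bonds to make and break, named by their atom labels, can be read off the drawn reaction `CC(=O)[C:2](/[CH:5]=[CH:6]\[CH:4]=[CH:9]\C)=[C:7]=O>>CC(=O)[C:2]1=[CH:5][CH:6]=[CH:4][C@@H:9](C)[C:7]1=O`. The step drawn here, read from left to right, is a six-electron ring closure of a dienylketene to a cyclohexa-2,4-dienone. On the left stands an open chain. C7 is the ketene carbon, double-bonded to its oxygen and to C2. C2 also carries an acetyl group and the four-carbon run C5, C6, C4, C9, and C9 bears a methyl group and one hydrogen. On the right stands a six-membered ring made of C2, C5, C6, C4, C9 and C7. C7-C9 is the new bond, and it closes that ring. The drawing shows no bond gone outright; the double bonds change places instead. C7-C2 drops to a single bond. C2-C5 rises to a double bond. C5-C6 drops to a single bond. C6-C4 rises to a double bond. C4-C9 drops to a single bond. C7 is now a ring ketone carbon, and its neighbour C2 keeps the acetyl group on a ring double bond. C9 now has four different partners, namely hydrogen, the methyl group, C4 and C7, and it is drawn as a stereocentre of one configuration. Both levels are run on one set of geometries, from B3LYP-D3(BJ)/def2-SVP; electronic energies in the gas phase are used throughout; by reaction energy is meant the difference between the reactant and the product, each at its lowest located minimum. From M06-2X/def2-TZVP to ωB97M-V/def2-TZVP this step's reaction energy goes from -19.3 kcal/mol to -21.9 kcal/mol; the shift is -2.6 kcal/mol. For this class (127 counted steps), the shift has its median at -2.3 kcal/mol; -3.1 kcal/mol to -1.8 kcal/mol holds eight of ten; this step is among those counted and lies inside that span. With a further step of this class in hand, the class's rule gives its reaction energy at ωB97M-V/def2-TZVP as the one at M06-2X/def2-TZVP less 2.3 kcal/mol; the margin is 0.8 kcal/mol, that span's farthest reach from its median; what the margin covers is the shift's spread among the counted steps, not the error of either level. This step by the rule: -19.3 kcal/mol less 2.3 kcal/mol comes to -21.6 kcal/mol, against -21.9 kcal/mol at ωB97M-V/def2-TZVP, a gap of 0.3 kcal/mol, inside the margin.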